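The bonds that have to be made and broken, called by their atom labels, can be read from the reaction as drawn: `CCC/[C:4](=[N:1]\C)[C:6](C)=[N+:2]=[N-:7]>>CCC[c:4]1[n:1](C)[n:7][n:2][c:6]1C`. As drawn, from left to right, this step is a ring closure of an alpha-diazoimine to a 1,2,3-triazole.

Which bond is new? N1-N7 forms, and it is the one bond of this step that forms. N1 is the imine nitrogen and N7 is the terminal nitrogen of the diazo group. The reactant holds these atoms at the two ends of an open chain that runs N1, C4, C6, N2, N7, so the new bond closes a five-membered ring. Which bond breaks? None does: each link of that chain stays a link of the ring.

What becomes of the bonds already present? N1-C4, the double bond of the imine, drops to a single bond when the ring is written with alternating bonds. C4-C6, a single bond in the reactant, gains double-bond character. C6-N2, drawn as a double bond in the reactant, drops to a single bond in the ring written with alternating bonds. N2-N7 joins N2, with its formal positive charge, to N7, with its formal negative charge, and the product is drawn with neither charge.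

What sits at the reacting atoms? C4 bears a propyl group, C6 a methyl group and N1 a second methyl group. N2 and N7 bear no group and no hydrogen. As drawn, the double bond N1-C4 places the methyl group of N1 on the same side as the propyl group, opposite C6, the carbon that bears the diazo group. In the product, all three groups stand on the new ring, on the same atoms.

Both barriers are electronic energies in the gas phase, counted from the reactant at its lowest located minimum, on geometries from B3LYP-D3(BJ)/def2-SVP. At B3LYP-D3(BJ)/def2-SVP this step's barrier is 7.9 kcal/mol, at ωB97M-V/def2-TZVP 8.3 kcal/mol: a move by +0.4 kcal/mol. For that change the class's median is +1.9 kcal/mol over 64 steps computed alike; eight of ten lie between +0.4 kcal/mol and +2.6 kcal/mol; this step lies at the lower edge of that span. In eight of ten or more of these steps the class's median, added to the barrier at B3LYP-D3(BJ)/def2-SVP, gave the barrier at ωB97M-V/def2-TZVP to within 1.5 kcal/mol: on a next step of the class computed alike allow for that much. For this step the sum is 9.8 kcal/mol and the barrier at ωB97M-V/def2-TZVP 8.3 kcal/mol: 1.5 kcal/mol apart, within the allowance.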